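`C1CC1[N+:4](=[CH2:5])[O-:2].FC(F)(F)[CH:7]=[CH2:6]`

The single change between the two structures is the group on N4: cyclopropyl in `C=[N+]([O-])C1CC1`, phenyl in `C=[N+]([O-])c1ccccc1`. Each partners the same alkene, `C=CC(F)(F)F`, and the cyclopropyl case is drawn in full as `C1CC1[N+:4](=[CH2:5])[O-:2].FC(F)(F)[CH:7]=[CH2:6]>>FC(F)(F)[C@@H:7]1[O:2][N:4](C2CC2)[CH2:5][CH2:6]1`. N4 is the middle atom of the dipole, bonded to O2 and to C5. It takes on no new bond itself, yet both of its neighbours do: C5-C6 forms at the methylene end of the alkene, and O2-C7 forms at the carbon that bears the trifluoromethyl group. C5-N4 and C6-C7 each drop to a single bond in the same step, and a five-membered ring closes through O2, N4, C5, C6 and C7. The varied group sits on an atom next to both reacting ends of the dipole, and neither O2 nor C5 carries it directly. C6 and C7 lie in the alkene, which is identical in the two members.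

What does the group on N4 do to the barrier? And is its effect felt at the transition state in O2-C7, the bond closing at the oxygen on N4, or in C5-C6, the bond closing at the carbon on N4?

Energies are given in electronic energy at ωB97M-V/def2-TZVP//B3LYP-D3(BJ)/def2-SVP in the gas phase and a barrier is counted from the separated molecules, unless something else is named. Each member's transition state is the endo one; the exo paths are not compared here. In the calculation, going from the phenyl member to the cyclopropyl member raises the barrier in electronic energy above the separated molecules at ωB97M-V/def2-TZVP//B3LYP-D3(BJ)/def2-SVP in the gas phase by 5.5 kcal/mol, from 7.9 kcal/mol to 13.4 kcal/mol.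

Now the two transition states. The optimised structures carry lengths of 2.15 Å for C5-C6 and 2.21 Å for O2-C7 at the transition state of the phenyl member, alongside lengths of 2.13 Å for C5-C6 and 2.15 Å for O2-C7 at the transition state of the cyclopropyl member. Taking O2-C7 on its own, O2-C7 at the transition state of the phenyl member, 2.21 Å, is longer than that bond at the transition state of the cyclopropyl member, 2.15 Å.

What of C5-C6, the progress of the bonds and how evenly they change? By bond order is meant the Wiberg bond order in the IAO basis, at B3LYP-D3(BJ)/def2-SVP. With that measure beside the distances, the two members are about the same in the C5-C6 distance, the mean share of their change in bond order that the two forming bonds have made and the synchronicity, all at the transition state. As for where each transition state sits on the path, the transition state is early in both members.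

The step ends at the closed ring, and the reaction energy in electronic energy between the separate, relaxed molecules of the two sides at ωB97M-V/def2-TZVP//B3LYP-D3(BJ)/def2-SVP in the gas phase for the phenyl member, -39.3 kcal/mol, is lower than that for the cyclopropyl member, -36.9 kcal/mol. The barrier can also be read at the level of the geometries, where the barrier in electronic energy above the separated molecules at B3LYP-D3(BJ)/def2-SVP in the gas phase for the phenyl member, 0.8 kcal/mol, is lower than that for the cyclopropyl member, 7.8 kcal/mol.

Does the barrier go with the O2-C7 distance at the transition state here?

In this pair the lower barrier in electronic energy above the separated molecules at ωB97M-V/def2-TZVP//B3LYP-D3(BJ)/def2-SVP in the gas phase goes with the longer O2-C7 distance at the transition state.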